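Let us begin at the reactant end, with both molecules still whole. You have `C[N-:5][N+:3]#[C:6]C(F)(F)F`, a chain in which a methyl group sits on N5, N5 is joined to N3, N3 to C6, and C6 carries the trifluoromethyl group. As drawn, N5 bears the negative formal charge and N3 the positive one. Its partner is `C1CC1[C:8]#[CH:9]`, an alkyne with a cyclopropyl group on C8 and a lone hydrogen on C9.

Now look at the product, `C[n:5]1[n:3][c:6](C(F)(F)F)[c:8](C2CC2)[cH:9]1`. What has to happen to get there? Two bonds form: C6-C8 is a new bond, and N5-C9 is a new bond as well. Each end of the three-atom chain N5, N3, C6 takes one alkyne carbon, so a ring closes, and the reacting atoms make a ring of five at the transition state. The cyclopropyl group ends up next to the trifluoromethyl group, on neighbouring ring carbons.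

That leaves you with questions the drawings cannot settle. Where on the way does the top of the hill lie? How far have the two new bonds come there? And how high is the hill?

Two conventions before we walk. On vocabulary, by bond order is meant the Wiberg bond order in the IAO basis. On energies, what follows is electronic energy at B3LYP-D3(BJ)/def2-SVP in the gas phase wherever nothing else is named, with each barrier counted from the complex of the two partners.

Start near the beginning of the stretch and look at the two gaps that are to be closed: at 3% of the stretch of the path in which the bonds change the electronic energy at B3LYP-D3(BJ)/def2-SVP in the gas phase is 7.9 kcal/mol above the complex of the two partners, with C6-C8 at 2.57 Å (bond order 0.08), N5-C9 at 2.62 Å (0.07).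

Where does the saddle point stand? In the calculation, the transition state comes at 21% of the stretch of the path in which the bonds change. Keep your eye on the same two contacts there: at 21% of the stretch of the path in which the bonds change the electronic energy at B3LYP-D3(BJ)/def2-SVP in the gas phase is 10.2 kcal/mol above the complex of the two partners, with C6-C8 at 2.33 Å (bond order 0.22), N5-C9 at 2.43 Å (0.19). Is one of them further on than the other at this spot? The computed bond orders say that at the transition state, C6-C8 and N5-C9 are about equally far along. And how is the position of the summit to be judged? Judged by how far the bond changes have come, the transition state is early.

How high, then? The path itself has a barrier of 10.2 kcal/mol in electronic energy above the complex of the two partners at B3LYP-D3(BJ)/def2-SVP in the gas phase. A second energy evaluation on the same geometries yields a barrier of 12.7 kcal/mol in electronic energy above the complex of the two partners at ωB97M-V/def2-TZVP//B3LYP-D3(BJ)/def2-SVP in the gas phase.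

Is there any pause on the far side of the summit, any second hill? For the profile as a whole, the path has a single stage.

You can also ask where each new bond reaches its midpoint. For the carbon-carbon contact, C6-C8 is half changed at 47% of the stretch of the path in which the bonds change. For the nitrogen-carbon contact, N5-C9 is half changed at 53% of that stretch.

Finally, go on toward the product end and look once again at the two ring-closing bonds and at the energy: at 75% of the stretch of the path in which the bonds change the electronic energy at B3LYP-D3(BJ)/def2-SVP in the gas phase is 47.4 kcal/mol below the complex of the two partners, with C6-C8 at 1.61 Å (bond order 1.03), N5-C9 at 1.80 Å (0.91).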